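What does the transition state of `FC(F)(F)[N+:6](=[O:8])[O-:4].C[C:3]#[C:9]C>>C[C:3]1=[C:9](C)[O:4][N:6](C(F)(F)F)[O:8]1` look like, and how high is its barrier?

The forecaster's first thought on seeing the structures was that the nitro group would act as a three-atom unit, with O4 closing onto C9 and O8 onto C3. The step drawn here, read from left to right, is a 1,3-dipolar cycloaddition of a nitro compound to an alkyne. Partner A is `[O:8]=[N+:6]([O-:4])C(F)(F)F`, which bears O4, N6 and O8, and partner B is `C[C:3]#[C:9]C`, which bears C3 and C9.

Let us read the drawing with care. Partner A has a trifluoromethyl group on N6, and partner B has a methyl group on C3 and another on C9. O8-C3 forms and O4-C9 forms, and these two new bonds close a ring of five atoms: C3, C9, O4, N6 and O8. In the drawn product O8-N6 drops to a single bond, and C3-C9 is a double bond where partner B has a triple bond.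

From there the forecaster turned to the cost. The forecaster argued that the oxygens of the nitro group were held in a strongly delocalized arrangement and that a large share of this stabilization would be paid for on the way to the transition state. The trifluoromethyl group should pull electron density from nitrogen and lower the accepting orbital of partner A. The two methyl groups should raise the donor orbital of the alkyne, and that pairing should help the partners meet. Against this, the linear triple bond would have to bend. The forecaster judged that a ring with two nitrogen-oxygen single bonds would release only moderate energy. The forecaster concluded that this weak three-atom unit would face a barrier above those of stronger ones.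

As to geometry, the forecaster reasoned that a symmetric alkyne and two equivalent oxygens should give forming bonds of nearly identical length. Those bonds should be short of full bonds at the saddle point. The forecaster pictured the transition state as central.

Now to the calculation, and to distances first. The saddle point shows an O8-C3 distance of 2.00 Å at the transition state. The forecast of 2.04 Å for O8-C3 was 0.04 Å too long, which counts as a hit. The other forming bond has an O4-C9 distance of 2.01 Å. The forecast of 2.04 Å for O4-C9 was 0.03 Å too long, which counts as a hit. The product stands as the yardstick, with an O8-C3 distance of 1.40 Å at the product end of the path and an O4-C9 distance of 1.40 Å.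

Distances are one yardstick, and the next one comes from the electrons. By bond order is meant the Wiberg bond order in the IAO basis, by charge the IAO charge, at B3LYP-D3(BJ)/def2-SVP. The forming bonds carry a bond order of 0.38 for O8-C3 at the transition state and a bond order of 0.38 for O4-C9. The path runs in one stage, and along the path O8-C3 and O4-C9 change together. O8-C3 has covered 40% of the way to its product bond order at the transition state, and O4-C9 has covered 39% of the way to its product bond order. On average the two forming bonds stand at 39% of their change in bond order, with a synchronicity of 1.00 at the transition state. The blind forecast that the transition state would be central does not hold: the saddle point is early.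

Around the new bonds, the transition state has a bond order of 1.27 for O8-N6 at the transition state, a bond order of 1.27 for N6-O4 and a bond order of 2.31 for C3-C9.

Charge moves as well. Partner B has given up 0.23 e of charge at the transition state, and partner A has taken up 0.23 e of charge at the transition state. Atom by atom, there is C3 with a charge of -0.07 e at the reactant end of the path beside C3 with a charge of 0.03 e at the transition state. There is also C9 with a charge of -0.07 e at the reactant end of the path beside C9 with a charge of 0.03 e at the transition state. The orbitals of the separated partners belong here too, with the HOMO of partner B at -6.8 eV at B3LYP-D3(BJ)/def2-SVP opposite the LUMO of partner A at -3.0 eV at B3LYP-D3(BJ)/def2-SVP. The gap from the HOMO of partner A to the LUMO of partner B at B3LYP-D3(BJ)/def2-SVP, 10.9 eV, is larger than the gap from the HOMO of partner B to the LUMO of partner A at B3LYP-D3(BJ)/def2-SVP, 3.8 eV.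

That leaves the energies. Unless something else is named, an energy here is an electronic energy at ωB97M-V/def2-TZVP on geometries from B3LYP-D3(BJ)/def2-SVP in the gas phase, and a barrier is counted from the separated molecules. The step as drawn comes with a -34.4 kcal/mol reaction energy in electronic energy between the separate, relaxed molecules of the two sides at ωB97M-V/def2-TZVP//B3LYP-D3(BJ)/def2-SVP in the gas phase.

The cost of the climb can be split by partner. The electronic distortion energy of partner B at B3LYP-D3(BJ)/def2-SVP in the gas phase, 11.9 kcal/mol, is smaller than that of partner A, 19.8 kcal/mol. The 19.8 kcal/mol of electronic energy to distort partner A, the 11.9 kcal/mol of electronic energy to distort partner B and the electronic interaction energy of -14.2 kcal/mol between them add up to the barrier of 17.5 kcal/mol in electronic energy above the separated molecules at B3LYP-D3(BJ)/def2-SVP in the gas phase.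

For the height itself, on the geometries optimised at B3LYP-D3(BJ)/def2-SVP, the saddle point's and those of the minima on both sides, the barrier in electronic energy above the separated molecules in the gas phase comes to 17.5 kcal/mol at B3LYP-D3(BJ)/def2-SVP, 21.5 kcal/mol at B3LYP-D3(BJ)/def2-TZVP, 18.1 kcal/mol at PBE0-D3(BJ)/def2-SVP, 24.0 kcal/mol at ωB97X-D/6-311+G(d,p) and 23.6 kcal/mol at ωB97M-V/def2-TZVP. The blind forecast of 27.0 kcal/mol for the barrier in electronic energy above the separated molecules at ωB97M-V/def2-TZVP//B3LYP-D3(BJ)/def2-SVP in the gas phase was 3.4 kcal/mol too high.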